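Two molecules meet, `C[N-:6][N+:5]#[C:9]C(F)(F)F` and `C[C:8]#[C:2]c1ccoc1`, and they can join in two ways. In the former, N6 bears a methyl group and a formal negative charge, N5 bears a formal positive charge, and C9, triple-bonded to N5, bears the trifluoromethyl group. In the latter, C2 and C8 are joined by a triple bond: C2 bears the furan ring and C8 a methyl group. N6 and C9 must each find a new partner, and C2 and C8 are the two partners on offer.

Path 2 is drawn as `C[N-:6][N+:5]#[C:9]C(F)(F)F.C[C:8]#[C:2]c1ccoc1>>C[n:6]1[n:5][c:9](C(F)(F)F)[c:2](-c2ccoc2)[c:8]1C`. Here C9-C2 forms and N6-C8 forms, and the furan ring ends up on the ring carbon between C9 and C8, with the methyl-bearing C8 bonded to N6. Path 1 is drawn as `C[N-:6][N+:5]#[C:9]C(F)(F)F.C[C:8]#[C:2]c1ccoc1>>C[n:6]1[n:5][c:9](C(F)(F)F)[c:8](C)[c:2]1-c1ccoc1`. It crosses the pairing: C9-C8 forms and N6-C2 forms, and the furan ring ends up on C2, bonded to N6, with the methyl-bearing C8 bonded to C9. Either way two bonds form and a five-membered ring closes, made of N5, N6, C9, C2 and C8. The two products carry the same groups on that ring, in different places.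

Three things are open. How far have the new bonds come at each transition state? How high is each barrier? And what differs between the two transition states?

Start with the bonds. For all that comes below on bonds and atoms, the bond orders are of Wiberg's kind, in the IAO basis and the charges are IAO charges, at B3LYP-D3(BJ)/def2-SVP. On path 2 the reacting atoms form a ring of five atoms at the saddle point. Of the new bonds, C9-C2 has covered 17% of the way to its product bond order at the transition state of path 2, and N6-C8 has covered 15% of the way to its product bond order. Path 1 has a ring of five reacting atoms as well. For its new bonds, C9-C8 has covered 17% of the way to its product bond order at the transition state of path 1, and N6-C2 has covered 13% of the way to its product bond order.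

Now the heights of the two saddle points. The level is ωB97M-V/def2-TZVP//B3LYP-D3(BJ)/def2-SVP in the gas phase, the energies are given in electronic energy and a barrier is counted from the separated molecules, unless something else is named. In the calculation, from path 2 to path 1 the barrier in electronic energy above the separated molecules at ωB97M-V/def2-TZVP//B3LYP-D3(BJ)/def2-SVP in the gas phase goes down by 1.4 kcal/mol, from 10.5 kcal/mol to 9.1 kcal/mol. On the fork itself, path 1 is favoured over path 2, of the paths computed.

Do the two products differ in energy? The reaction energy in electronic energy between the separate, relaxed molecules of the two sides at ωB97M-V/def2-TZVP//B3LYP-D3(BJ)/def2-SVP in the gas phase on path 2, -116.1 kcal/mol, and that on path 1, -115.5 kcal/mol, are about the same.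

Where on each path does the saddle point stand? The transition state is early in both paths.

Does one new bond run ahead of the other on path 2? C9-C2 and N6-C8 are about equally far along at the transition state of path 2. And on path 1? At the transition state of path 1, C9-C8 and N6-C2 are about equally far along.

Do the two ends of the chain, N6 and C9, carry different charges from one path to the other? The two paths are about the same in the charge on C9 and the charge on N6, all at the transition state.

That leaves the two alkyne carbons, which take opposite partners on the two paths. Path 2 has C2 with a charge of -0.07 e at the transition state of path 2 beside C8 with a charge of -0.02 e. Path 1 has C8 with a charge of -0.04 e at the transition state of path 1 beside C2 with a charge of -0.06 e.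

How do the two barriers look at the geometry's own level? The barrier in electronic energy above the separated molecules at B3LYP-D3(BJ)/def2-SVP in the gas phase on path 1, 4.0 kcal/mol, is lower than that on path 2, 6.1 kcal/mol.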